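Student: When somebody quotes "the barrier" for this azide and alkyne closing to a triazole, which number do they mean?

Tutor: Let us begin with the structures. The azide is `N#CC[N:3]=[N+:9]=[N-:8]`. Its substituted nitrogen N3 carries a methylene group that bears a cyano group, and N8 is the free terminus. The alkyne is `C[C:6]#[C:2]C=O`. C2 carries the aldehyde group and C6 carries a methyl group. In the step N3-C2 forms and N8-C6 forms, which gives the five-membered ring of `C[c:6]1[n:8][n:9][n:3](CC#N)[c:2]1C=O`, with the aldehyde group next to the substituted nitrogen.

A forecaster who saw only these structures reasoned that both new bonds would close in one step. It reasoned that the aldehyde should help the addition. The forecaster judged that this orientation would be the less welcome one electronically, since the terminal nitrogen should prefer the carbon that bears the aldehyde group. It also expected the neighbourhood of the aldehyde and the substituted nitrogen to cost something, so the barrier should sit above that of the other orientation. For the reaction energy, the forecaster argued that trading the alkyne's weak bond and the cumulated azide for two new single bonds in a triazole ring should release a great deal of energy.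

Now an energy needs a convention: what follows is electronic energy at ωB97M-V/def2-TZVP on geometries from B3LYP-D3(BJ)/def2-SVP in the gas phase wherever nothing else is named, with each barrier counted from the separated molecules. For this saddle point the calculation gives a barrier in electronic energy above the separated molecules at ωB97M-V/def2-TZVP//B3LYP-D3(BJ)/def2-SVP in the gas phase that comes to 15.3 kcal/mol. On the height of the climb, the blind forecast of 24.0 kcal/mol for the barrier in electronic energy above the separated molecules at ωB97M-V/def2-TZVP//B3LYP-D3(BJ)/def2-SVP in the gas phase was 8.7 kcal/mol too high. The product side lies at a -76.3 kcal/mol reaction energy in electronic energy between the separate, relaxed molecules of the two sides at ωB97M-V/def2-TZVP//B3LYP-D3(BJ)/def2-SVP in the gas phase. The blind forecast of -55.0 kcal/mol for the reaction energy in electronic energy between the separate, relaxed molecules of the two sides at ωB97M-V/def2-TZVP//B3LYP-D3(BJ)/def2-SVP in the gas phase was 21.3 kcal/mol too high.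

The next question is the starting point of the count. The two partners can form a complex, and from that zero the same saddle point shows a barrier in electronic energy above the complex of the two partners at ωB97M-V/def2-TZVP//B3LYP-D3(BJ)/def2-SVP in the gas phase that comes to 24.1 kcal/mol. As for the distance between the two zeros, counted from the complex of the two partners the barrier in electronic energy at B3LYP-D3(BJ)/def2-SVP in the gas phase is 12.5 kcal/mol higher than counted from the separated molecules. Keep basis-set superposition in mind: with a double-zeta basis, partners that sit close use each other's basis functions, so the complex and the saddle point both come out a few kcal/mol too low relative to the separated molecules.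

Then comes the level of theory, with the geometries left as they are: the barrier in electronic energy above the separated molecules in the gas phase, always with the saddle point and the minima on both sides as optimised at B3LYP-D3(BJ)/def2-SVP, comes to 8.6 kcal/mol at B3LYP-D3(BJ)/def2-SVP, 14.6 kcal/mol at B3LYP/6-31G(d), 14.8 kcal/mol at M06-2X/6-311+G(d,p), 12.8 kcal/mol at M06-2X/6-31G(d) and 15.3 kcal/mol at ωB97M-V/def2-TZVP. Each of these can also be told as a shift. In electronic energy in the gas phase, the change from B3LYP-D3(BJ)/def2-SVP to B3LYP/6-31G(d)//B3LYP-D3(BJ)/def2-SVP raises the barrier, counted from the separated molecules, by 6.0 kcal/mol. In electronic energy in the gas phase, the change from B3LYP-D3(BJ)/def2-SVP to M06-2X/6-31G(d)//B3LYP-D3(BJ)/def2-SVP raises the barrier, counted from the separated molecules, by 4.2 kcal/mol. In electronic energy in the gas phase, the change from B3LYP-D3(BJ)/def2-SVP to M06-2X/6-311+G(d,p)//B3LYP-D3(BJ)/def2-SVP raises the barrier, counted from the separated molecules, by 6.1 kcal/mol.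

What remains is the medium. For toluene, going from the gas phase to a conductor-like polarizable continuum model of toluene at B3LYP-D3(BJ)/def2-SVP, in electronic energy, raises the barrier, counted from the separated molecules, by 2.3 kcal/mol, and going from the gas phase to the SMD (solvation model based on density) continuum model of toluene at B3LYP-D3(BJ)/def2-SVP, in electronic energy, raises the barrier, counted from the separated molecules, by 1.5 kcal/mol. For acetonitrile, going from the gas phase to a conductor-like polarizable continuum model of acetonitrile at B3LYP-D3(BJ)/def2-SVP, in electronic energy, raises the barrier, counted from the separated molecules, by 4.2 kcal/mol, and going from the gas phase to the SMD (solvation model based on density) continuum model of acetonitrile at B3LYP-D3(BJ)/def2-SVP, in electronic energy, raises the barrier, counted from the separated molecules, by 3.6 kcal/mol.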